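I start from the drawing of `[H]/N=[C:9](/C[CH2:7][C:5](C)=O)[NH2:4]`. C9 is the amidine carbon. It carries the imine nitrogen, the amino group N4 and a methylene carbon. That methylene is joined to C7, a second methylene. C7 is bonded to C5, the carbonyl carbon of a methyl ketone. So N4 and C5 sit at the two ends of a short chain, with C9 and C7 between them.

Now the products. `N=[C:9]1C[CH2:7]1` is a three-membered carbon ring with the imine nitrogen still on C9. `C[C:5](=O)[NH2:4]` is an amide with N4 on C5. I list what must change. C7-C9 forms. C5-N4 forms. C7-C5 breaks. C9-N4 breaks. Two bonds form and two break, all in the same step. The amino group and the acetyl group swap partners, and the carbon chain closes on itself.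

At the saddle point the reacting atoms N4, C9, C7 and C5 make a ring of four atoms. I commit to that shape and move on.

What is open? How high is the climb to this saddle point? How does the answer differ when other levels are applied to the same optimised structures? What does the dispersion term contribute?

Before any energy I fix the convention: the level is B3LYP-D3(BJ)/def2-SVP in the gas phase and the energies are given in electronic energy, unless something else is named; a barrier is counted from the minimum at the reactant end of the path.

I take the shifts, beginning with the dispersion term. Here at B3LYP-D3(BJ)/def2-SVP, in electronic energy, the D3(BJ) dispersion term lowers the barrier, counted from the minimum at the reactant end of the path, by 1.6 kcal/mol.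

Next comes the other level, as single points on those structures. The comparison is this: set against B3LYP-D3(BJ)/def2-SVP, ωB97M-V/def2-TZVP//B3LYP-D3(BJ)/def2-SVP moves the barrier, counted from the minimum at the reactant end of the path, by 0.9 kcal/mol, which counts as about the same, both in electronic energy in the gas phase.

Now the barriers themselves, level by level. For this four-atom exchange, on the geometries optimised at B3LYP-D3(BJ)/def2-SVP, the saddle point's and those of the minima on both sides, the barrier in electronic energy above the minimum at the reactant end of the path in the gas phase comes to 94.5 kcal/mol at B3LYP-D3(BJ)/def2-SVP, 96.1 kcal/mol at B3LYP/def2-SVP and 95.4 kcal/mol at ωB97M-V/def2-TZVP.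

What remains is the energy of the products against the reactant. At the geometry's own level the calculation gives a 32.5 kcal/mol reaction energy in electronic energy between the minima at the two ends of the path at B3LYP-D3(BJ)/def2-SVP in the gas phase. With the dispersion term left out I have a 30.5 kcal/mol reaction energy in electronic energy between the minima at the two ends of the path at B3LYP/def2-SVP//B3LYP-D3(BJ)/def2-SVP in the gas phase. The remaining level yields a 32.6 kcal/mol reaction energy in electronic energy between the minima at the two ends of the path at ωB97M-V/def2-TZVP//B3LYP-D3(BJ)/def2-SVP in the gas phase.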